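`Fc1ccccc1-[c:3]1nc[cH:5][n:7][n:1]1.C1CC1[C:4]#[CH:6]`

Two bonds to make, C3-C4 and C5-C6, and two to break, C3-N1 and N7-C5: that is the whole job in `Fc1ccccc1-[c:3]1nc[cH:5][n:7][n:1]1.C1CC1[C:4]#[CH:6]>>Fc1ccccc1-[c:3]1nc[cH:5][cH:6][c:4]1C1CC1.[N:7]#[N:1]`. Take the starting materials in turn. The six-membered ring of `Fc1ccccc1-[c:3]1nc[cH:5][n:7][n:1]1` holds three nitrogens and three carbons, and the fluorophenyl group stands on C3. C5 carries a hydrogen and stands across the ring from C3. The alkyne `[CH:6]#[C:4]C1CC1` has the cyclopropyl group on C4 and a hydrogen on C6. So C4 ends up bonded to C3 and C6 to C5, which puts the cyclopropyl group next to the fluorophenyl group on the new ring. N1 and N7 are neighbours in the ring, and they leave as `N#N`. What remains is the new six-membered ring of `Fc1ccccc1-c1ncccc1C1CC1`, with one nitrogen left in it. For anyone planning to make this compound, the drawing alone leaves open where the saddle point lies, how high it stands and in which sequence the four bonds change.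

The step drawn here, read from left to right, is a Diels-Alder reaction of a triazine or pyridazine with an alkyne in which dinitrogen leaves in the same kinetic step. From the saddle point the path followed at this level leads down to the aromatic ring and dinitrogen and passes the bicyclic adduct's geometry without stopping at a minimum.

Two conventions come next. Throughout, energies are given in electronic energy at B3LYP-D3(BJ)/def2-SVP in the gas phase and a barrier is counted from the complex of the two partners, unless something else is named. Bond orders need the same care: by bond order is meant the Wiberg bond order in the IAO basis, by charge the IAO charge.

With that settled, the plain questions can be taken one by one. Where does the transition state lie on the path? The transition state comes at 15% of the stretch of the path in which the bonds change. How far have the four forming and breaking bonds come there? Early or late is judged here by the bond orders: on average the four forming and breaking bonds have come 20% of their way at the transition state (early under 40%, late over 60%), which makes it early; the place on the way, in per cent of the stretch, is a second measure. How high is the barrier at that saddle point? The calculation gives a 24.5 kcal/mol barrier in electronic energy above the complex of the two partners at B3LYP-D3(BJ)/def2-SVP in the gas phase. Beside it stands a 28.8 kcal/mol barrier in electronic energy above the complex of the two partners at ωB97M-V/def2-TZVP//B3LYP-D3(BJ)/def2-SVP in the gas phase.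

To see the structure there, look at the pair C3-C4 and C5-C6 and at the ring bonds C3-N1 and N7-C5. The point at 15% of the stretch of the path in which the bonds change has an electronic energy at B3LYP-D3(BJ)/def2-SVP in the gas phase of 24.5 kcal/mol above the complex of the two partners, with 2.46 Å for C3-C4 (bond order 0.23), 1.98 Å for C5-C6 (0.45), 1.38 Å for C3-N1 (1.23), 1.39 Å for N7-C5 (1.21).

Do the four bonds change together or one after the other? Along the path C3-C4 changes before C3-N1, and along the path C5-C6 changes before N7-C5. Of the two ring bonds, along the path N7-C5 and C3-N1 change together. The path runs in two stages through a single transition state, with no minimum between them.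

The bonds to watch from here are C3-N1 and N7-C5, the two that have to break, with C3-C4 and C5-C6 as the new bonds beside them. The point at 75% of the stretch of the path in which the bonds change has an electronic energy at B3LYP-D3(BJ)/def2-SVP in the gas phase of 23.1 kcal/mol below the complex of the two partners, with 1.48 Å for C3-C4 (bond order 1.07), 1.46 Å for C5-C6 (1.15), 1.80 Å for C3-N1 (0.55), 1.81 Å for N7-C5 (0.55). The path goes on beyond the point at 75% of that stretch: the energy there is still 69.4 kcal/mol above the minimum at the product end of the path. The step as a whole has a -92.5 kcal/mol reaction energy in electronic energy between the minima at the two ends of the path at B3LYP-D3(BJ)/def2-SVP in the gas phase.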